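Student: This one saddle point seems to come with several barriers, so which number is the barrier of this step?

Tutor: Let us take it slowly and begin with the drawing. `C[CH2:4][OH:8].Fc1ccc([C:6](C2CC2)=[O:7])cc1>>C[CH:4]=[O:8].Fc1ccc([C@@H:6](C2CC2)[OH:7])cc1` On the left, C4 carries a methyl group, the oxygen O8 and the hydrogen H4, and O8 carries H8. In the other molecule, C6 carries a cyclopropyl group and a fluorophenyl group, and it is double-bonded to O7. Reading across the arrow, H4-C4 breaks and H4-C6 forms, while O8-H8 breaks and H8-O7 forms. C4-O8 gains double-bond character and C6-O7 drops to a single bond. The step drawn here, read from left to right, is an uncatalysed transfer of two hydrogens from an alcohol to a carbonyl group.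

Now think ahead of any calculation. The forecaster reasoned that the carbonyl group had no metal, acid or base to activate it. The polarization would have to arise within the transition state itself. Two strong bonds to hydrogen would stretch at once, and the partial charges would find no medium to stabilise them. For the reaction energy, the forecaster reasoned that the ketone would lose its conjugation with the fluorophenyl ring and the cyclopropyl group. It reasoned that hydrogenating the ketone would release less than dehydrogenating the alcohol would cost. The step should therefore end uphill.

Now for the calculation: energies are given in electronic energy at ωB97M-V/def2-TZVP//B3LYP-D3(BJ)/def2-SVP in the gas phase and a barrier is counted from the separated molecules, unless something else is named. The saddle point stands at a 30.8 kcal/mol barrier above the separated molecules, in electronic energy at ωB97M-V/def2-TZVP//B3LYP-D3(BJ)/def2-SVP in the gas phase. The blind forecast of 45.0 kcal/mol for the barrier in electronic energy above the separated molecules at ωB97M-V/def2-TZVP//B3LYP-D3(BJ)/def2-SVP in the gas phase proved 14.2 kcal/mol too high.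

That is your first number, and the others are built on the same saddle point. With zero-point energy, the calculation has a 27.4 kcal/mol barrier above the separated molecules, in electronic energy with zero-point energy at ωB97M-V/def2-TZVP//B3LYP-D3(BJ)/def2-SVP in the gas phase. The next kind of energy brings a 26.7 kcal/mol barrier above the separated molecules, in enthalpy at ωB97M-V/def2-TZVP//B3LYP-D3(BJ)/def2-SVP in the gas phase.

The free energy of activation is the free energy of the saddle point minus that of the separated molecules, the quantity that enters a rate expression. The harmonic treatment gives a 40.1 kcal/mol barrier above the separated molecules, in free energy (harmonic, 1 atm) at ωB97M-V/def2-TZVP//B3LYP-D3(BJ)/def2-SVP in the gas phase. Treating the low modes differently gives a 40.6 kcal/mol barrier above the separated molecules, in free energy (low modes after Grimme, 1 atm) at ωB97M-V/def2-TZVP//B3LYP-D3(BJ)/def2-SVP in the gas phase. A change of standard state then gives a 38.2 kcal/mol barrier above the separated molecules, in free energy (harmonic, 1 M) at ωB97M-V/def2-TZVP//B3LYP-D3(BJ)/def2-SVP in the gas phase. The same change with the Grimme treatment gives a 38.7 kcal/mol barrier above the separated molecules, in free energy (low modes after Grimme, 1 M) at ωB97M-V/def2-TZVP//B3LYP-D3(BJ)/def2-SVP in the gas phase.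

Last, look at where the step leads. The path has a 5.4 kcal/mol reaction energy between the minima at the two ends of the path, in electronic energy at ωB97M-V/def2-TZVP//B3LYP-D3(BJ)/def2-SVP in the gas phase. Its end points also show a 7.5 kcal/mol reaction energy between the minima at the two ends of the path, in electronic energy at B3LYP-D3(BJ)/def2-SVP in the gas phase. The two sides have a 7.0 kcal/mol reaction energy between the separate, relaxed molecules of the two sides, in electronic energy at ωB97M-V/def2-TZVP//B3LYP-D3(BJ)/def2-SVP in the gas phase. The blind forecast of 6.0 kcal/mol for the reaction energy in electronic energy between the separate, relaxed molecules of the two sides at ωB97M-V/def2-TZVP//B3LYP-D3(BJ)/def2-SVP in the gas phase proved 1.0 kcal/mol too low, which counts as a hit.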